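I take the step as drawn: `c1ccc(cc1)CN1CCC(CC1)NC(=O)CC(/[CH:7]=[CH:9]/c1cc(c(cc1)O)OC)=O.C1[CH:6]=[CH:4][CH:5]=[CH:2]1>>C1N(Cc2ccccc2)CCC(NC(=O)CC(=O)[C@H:7]2[C@@H:6]3C[C@@H:2]([CH:5]=[CH:4]3)[C@@H:9]2c2cc(c(O)cc2)OC)C1`. C9 carries the benzene ring with its methoxy and hydroxy groups. C7 carries a ketone carbonyl, and past that carbonyl come a methylene and an amide. Each of these two alkene carbons also has one hydrogen. In the cyclopentadiene, C2 and C6 are the outer carbons of the diene unit, and both are bound to the ring methylene. C5 and C4 are the inner carbons.

Now the bonds. Two bonds form: C9-C2 and C7-C6. C9-C7 becomes single. C2-C5 and C4-C6 drop to single bonds too. C5-C4 rises to a double bond.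

This is a Diels-Alder reaction.

I have four open questions. Do the two new bonds look alike at the transition state, or does the carbon with the benzene ring bind closer than the carbon with the carbonyl? How far have the old bonds changed there? Which partner gives charge to the other? How high is the barrier, and where does the step come out? The origin of coordinates and energies is OrbMol v2, a neural network potential. The potential mimics ωB97M-V with def2-TZVPD. A small network taught on related steps at the potential's target DFT level corrected both geometries and energies.

I take the geometry now. The optimised structure has 2.08 Å for C9-C2 and 2.31 Å for C7-C6 in the transition state. For scale, I set beside them C9-C2 measuring 1.57 Å at the path's end and C7-C6 measuring 1.57 Å at the product end.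

GFN2-xTB gave the Wiberg bond orders and the charges.

I look at the new bonds again, this time through their orders. The computation returns a C9-C2 bond order of 0.39 at the saddle point and a C7-C6 bond order of 0.26. The alkene of the substrate shows a C9-C7 bond order of 1.38. Across the cyclopentadiene I read a C2-C5 bond order of 1.42, a C5-C4 bond order of 1.41 and a C4-C6 bond order of 1.48.

Next, the charge. The cyclopentadiene has given up electron density at the saddle point, and the substrate has taken up electron density at the transition state.

That leaves the energies.

The zero is the separate molecules, with gas-phase electronic energy.

How high is the step? The computation returns a 12.0 kcal/mol barrier. And the balance of the two sides? I find a reaction energy of -24.1 kcal/mol between the separate, relaxed molecules of both sides. A single initial conformer lies behind the barrier. The carbonyl group on the alkene lies under the diene (endo), and the other approach is not told here.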